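The azide `CS(=O)(=O)[N:7]=[N+:9]=[N-:5]` carries a methylsulfonyl group on N7. N9 stands in the middle of the nitrogen chain with a formal positive charge, and N5 stands at its open end with a formal negative charge. The alkene `[CH2:1]=[CH:4]C(=O)N(C)C` has a dimethylamide group on C4, and its other carbon, C1, is a bare methylene end. The reaction as drawn is `CS(=O)(=O)[N:7]=[N+:9]=[N-:5].CN(C)C(=O)[CH:4]=[CH2:1]>>CN(C)C(=O)[C@@H:4]1[N:5]=[N:9][N:7](S(C)(=O)=O)[CH2:1]1`.

As drawn, from left to right, this step is a 1,3-dipolar cycloaddition of an azide to an alkene.

Which bonds change? N7-C1 forms and N5-C4 forms, and these two new bonds close a five-membered ring of C1, C4, N5, N9 and N7. C1-C4 drops to a single bond, and so does N7-N9. The methylsulfonyl group stays on N7 and the dimethylamide group stays on C4. At the transition state the reacting atoms form a ring of five atoms, and the carbonyl group on C4 is s-cis: its oxygen lies on the same side of its bond to C4 as the double bond C1-C4.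

How high is the barrier to this step? The level is ωB97M-V/def2-TZVP//B3LYP-D3(BJ)/def2-SVP in the gas phase, the energies are given in electronic energy and a barrier is counted from the separated molecules, unless something else is named. The step then has a barrier of 13.3 kcal/mol at ωB97M-V/def2-TZVP//B3LYP-D3(BJ)/def2-SVP in the gas phase, in electronic energy, above the separated molecules.

What becomes of that number when the kind of energy changes? The zero-point correction gives a barrier of 14.8 kcal/mol at ωB97M-V/def2-TZVP//B3LYP-D3(BJ)/def2-SVP in the gas phase, in electronic energy with zero-point energy, above the separated molecules. Enthalpy comes next, with a barrier of 14.1 kcal/mol at ωB97M-V/def2-TZVP//B3LYP-D3(BJ)/def2-SVP in the gas phase, in enthalpy, above the separated molecules. The step in free energy has a barrier of 29.1 kcal/mol at ωB97M-V/def2-TZVP//B3LYP-D3(BJ)/def2-SVP in the gas phase, in free energy (harmonic, 1 atm), above the separated molecules.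

And how are the soft vibrations treated? The treatment of low modes after Grimme places the entropy of each vibration between that of a harmonic oscillator and that of a free rotor, closer to the rotor the softer the vibration, while zero-point energy and enthalpy stay harmonic. With that treatment the step has a barrier of 29.3 kcal/mol at ωB97M-V/def2-TZVP//B3LYP-D3(BJ)/def2-SVP in the gas phase, in free energy (low modes after Grimme, 1 atm), above the separated molecules.

What does the standard state do? The harmonic treatment then gives a barrier of 27.2 kcal/mol at ωB97M-V/def2-TZVP//B3LYP-D3(BJ)/def2-SVP in the gas phase, in free energy (harmonic, 1 M), above the separated molecules. The treatment of the low modes gives a barrier of 27.4 kcal/mol at ωB97M-V/def2-TZVP//B3LYP-D3(BJ)/def2-SVP in the gas phase, in free energy (low modes after Grimme, 1 M), above the separated molecules.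

What do other levels make of the same geometries? With the saddle point and the minima on both sides kept as optimised at B3LYP-D3(BJ)/def2-SVP, the barrier in electronic energy above the separated molecules in the gas phase comes to 5.7 kcal/mol at B3LYP-D3(BJ)/def2-SVP, 5.0 kcal/mol at B3LYP-D3(BJ)/6-31G(d), 11.5 kcal/mol at ωB97X-D/6-311+G(d,p), 15.6 kcal/mol at ωB97X-D/def2-TZVP and 13.3 kcal/mol at ωB97M-V/def2-TZVP.

How does each of these stand against the level of the geometry? Taking that level as the reference, from B3LYP-D3(BJ)/def2-SVP to B3LYP-D3(BJ)/6-31G(d)//B3LYP-D3(BJ)/def2-SVP the barrier, counted from the separated molecules, moves by 0.7 kcal/mol: the two values count as about the same; both barriers are in electronic energy in the gas phase. With the reference kept, from B3LYP-D3(BJ)/def2-SVP to ωB97X-D/6-311+G(d,p)//B3LYP-D3(BJ)/def2-SVP the barrier, counted from the separated molecules, rises by 5.8 kcal/mol; both barriers are in electronic energy in the gas phase. The third comparison has the same starting point: from B3LYP-D3(BJ)/def2-SVP to ωB97X-D/def2-TZVP//B3LYP-D3(BJ)/def2-SVP the barrier, counted from the separated molecules, rises by 9.9 kcal/mol; both barriers are in electronic energy in the gas phase.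

Where does the step lead?

The step delivers a -18.5 kcal/mol reaction energy at B3LYP-D3(BJ)/def2-SVP in the gas phase, in electronic energy, between the minima at the two ends of the path.

The step also shows a -23.9 kcal/mol reaction energy at ωB97M-V/def2-TZVP//B3LYP-D3(BJ)/def2-SVP in the gas phase, in electronic energy, between the minima at the two ends of the path.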